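`FC(F)(F)/[CH:6]=[CH:2]/[CH:5]=[CH2:7].C[C:8](C(=O)C(F)(F)F)=[CH2:3]`

A ring of six atoms, C7, C5, C2, C6, C8 and C3, is where the bonds change in the step `FC(F)(F)/[CH:6]=[CH:2]/[CH:5]=[CH2:7].C[C:8](C(=O)C(F)(F)F)=[CH2:3]>>C[C@:8]1(C(=O)C(F)(F)F)[C@@H:6](C(F)(F)F)[CH:2]=[CH:5][CH2:7][CH2:3]1`. As drawn, from left to right, this step is a Diels-Alder reaction. The diene `[CH2:7]=[CH:5]/[CH:2]=[CH:6]/C(F)(F)F` contributes the chain C6, C2, C5, C7, with double bonds at C6-C2 and C5-C7 and a trifluoromethyl group on C6. The dienophile `[CH2:3]=[C:8](C)C(=O)C(F)(F)F` contributes C8 and C3, joined by a double bond, and C8 also carries a methyl group and the trifluoroacetyl group. Two bonds form: C7-C3 and C6-C8. C5-C2 rises to a double bond, while C7-C5, C2-C6 and C3-C8 each drop to a single bond. The product `C[C@@:8]1(C(=O)C(F)(F)F)[CH2:3][CH2:7][CH:5]=[CH:2][C@@H:6]1C(F)(F)F` has one ring of six carbons, with C5-C2 as its double bond. The transition state on this path is endo, with the trifluoroacetyl group as the reference group, and s-cis.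

How high is the barrier of this step? What becomes of that number when the level changes and the geometries stay fixed? Where does the step end in energy?

In what follows, energies are given in electronic energy at ωB97M-V/def2-TZVP//B3LYP-D3(BJ)/def2-SVP in the gas phase and a barrier is counted from the separated molecules, unless something else is named. The calculation arrives at a barrier of 17.6 kcal/mol at ωB97M-V/def2-TZVP//B3LYP-D3(BJ)/def2-SVP in the gas phase, in electronic energy, above the separated molecules.

The same optimised structures can be evaluated at other levels. Set side by side, the barrier in electronic energy above the separated molecules in the gas phase, always with the saddle point and the minima on both sides as optimised at B3LYP-D3(BJ)/def2-SVP, comes to 8.3 kcal/mol at B3LYP-D3(BJ)/def2-SVP, 19.0 kcal/mol at B3LYP/6-31G(d), 12.4 kcal/mol at PBE0-D3(BJ)/def2-TZVP, 12.3 kcal/mol at ωB97X-D/def2-SVP and 17.6 kcal/mol at ωB97M-V/def2-TZVP. The geometry's own level serves as the reference for three shifts. Taking the first of these, in electronic energy in the gas phase, the change from B3LYP-D3(BJ)/def2-SVP to B3LYP/6-31G(d)//B3LYP-D3(BJ)/def2-SVP raises the barrier, counted from the separated molecules, by 10.7 kcal/mol. Next, in electronic energy in the gas phase, the change from B3LYP-D3(BJ)/def2-SVP to PBE0-D3(BJ)/def2-TZVP//B3LYP-D3(BJ)/def2-SVP raises the barrier, counted from the separated molecules, by 4.1 kcal/mol. Finally, in electronic energy in the gas phase, the change from B3LYP-D3(BJ)/def2-SVP to ωB97X-D/def2-SVP//B3LYP-D3(BJ)/def2-SVP raises the barrier, counted from the separated molecules, by 4.0 kcal/mol.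

The path ends at the ring product. The step has a reaction energy of -34.7 kcal/mol at B3LYP-D3(BJ)/def2-SVP in the gas phase, in electronic energy, between the minima at the two ends of the path. It also has a reaction energy of -37.2 kcal/mol at ωB97M-V/def2-TZVP//B3LYP-D3(BJ)/def2-SVP in the gas phase, in electronic energy, between the minima at the two ends of the path.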